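Which bonds have to be made and broken here? Read them off the labelled reaction: `C/[CH:2]=[CH:1]/[CH-:7][N+:3]#[C:5]c1cccc(F)c1>>C[C@H:2]1[CH:1]=[CH:7][N:3]=[C:5]1c1cccc(F)c1`. As drawn, from left to right, this step is a 1,5-electrocyclisation of a C-vinyl nitrile ylide. The new bond is C5-C2, and it closes the open chain on itself. What do you have at the start? C7 carries the formal negative charge and one hydrogen, and its neighbour N3 carries the formal positive charge and is triply bonded to C5. C5 bears a fluorophenyl ring, with the fluorine meta to the point of attachment. And where does the chain end? At C2, which bears a methyl group and one hydrogen and is double-bonded to C1, with the methyl group and C7 drawn trans across that double bond. C5-C2 forms. In the same step, C1-C2 drops to a single bond, C7-C1 rises to a double bond, and the triple bond at N3 becomes a double bond. What is new in the product? A neutral five-membered ring, in which C2 is a saturated stereocentre. The geometries come from B3LYP-D3(BJ)/def2-SVP; the barriers, electronic energies in the gas phase, count from the reactant at its lowest located minimum. Between M06-2X/def2-TZVP and ωB97M-V/def2-TZVP this step's barrier moves by -3.3 kcal/mol: from 12.5 kcal/mol to 9.2 kcal/mol. The moves of 145 steps computed alike in its class have the median -3.0 kcal/mol; between -3.4 kcal/mol and -2.6 kcal/mol fall eight of ten moves: this step lies inside that span. Take what M06-2X/def2-TZVP gives for the barrier of a next step computed alike, add the class's median, and the result estimates the ωB97M-V/def2-TZVP barrier within an allowance of 0.4 kcal/mol: for eight of ten or more of the counted steps the allowance was enough. Left as it stands, this step's 12.5 kcal/mol at M06-2X/def2-TZVP lies 3.3 kcal/mol from its barrier at ωB97M-V/def2-TZVP; adding the median gives 9.5 kcal/mol and leaves 0.3 kcal/mol: within the allowance. This step is one of the 145 steps counted.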